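What has to happen in `COC(=O)c1ccc(/[CH:5]=[CH:1]/[CH2:7][SiH3:4])cc1>>COC(=O)c1ccc([C@H:5]([CH:1]=[CH2:7])[SiH3:4])cc1`, and what is its barrier in each of two kinds of calculation?

The bond Si4-C5 has to form and the bond Si4-C7 has to break. The step drawn here, read from left to right, is a 1,3-silyl shift of an allylsilane.

Start with the reactant, `COC(=O)c1ccc(/[CH:5]=[CH:1]/[CH2:7][SiH3:4])cc1`. A benzene ring of six carbons carries two substituents, para to each other. One is the methyl ester group: its carbonyl carbon is bonded directly to the ring and carries the carbonyl oxygen and a methoxy group. The other substituent is a chain of three carbons, attached to the ring through C5. C5 bears one hydrogen and is joined to C1 by a double bond. C1 bears one hydrogen and is joined to C7 by a single bond. The double bond C1-C5 is drawn trans, with the benzene ring on C5 and C7 on C1 on opposite sides. C7 is a methylene carbon, bonded to Si4. Si4 bears three hydrogens, and C7 is the one carbon attached to it.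

Four atoms take part: Si4, C7, C1 and C5. C1 stands between the two chain ends, and Si4 has no bond to C1 on either side of the arrow. Besides the silicon bonds, C7-C1 rises to a double bond and C1-C5 drops to a single bond.

The product is `[CH2:7]=[CH:1][C@H:5]([SiH3:4])c1ccc(C(=O)OC)cc1`. Its new bond is Si4-C5, and C5 now bears the benzene ring, one hydrogen, Si4 and C1. These four different groups make C5 a stereocentre, drawn as one enantiomer. C7 is now a terminal methylene carbon.

The geometries come from B3LYP-D3(BJ)/def2-SVP; the barriers, electronic energies in the gas phase, count from the reactant at its lowest located minimum. At B3LYP/def2-SVP this step's barrier is 49.5 kcal/mol, at B3LYP-D3(BJ)/def2-SVP 47.2 kcal/mol: a move by -2.3 kcal/mol. That move has a median of -1.6 kcal/mol in its class (138 steps computed alike) and runs from -2.6 kcal/mol to -0.4 kcal/mol in eight of ten: this step lies inside that span. For a next step of this class computed alike: add the class's median to the barrier at B3LYP/def2-SVP and allow for 1.2 kcal/mol: in eight of ten or more of these steps the sum lay that near the barrier at B3LYP-D3(BJ)/def2-SVP. On this step itself 49.5 kcal/mol with the median added gives 47.9 kcal/mol, 0.7 kcal/mol from the 47.2 kcal/mol at B3LYP-D3(BJ)/def2-SVP: within that allowance; taken as it is, the barrier at B3LYP/def2-SVP misses that at B3LYP-D3(BJ)/def2-SVP by 2.3 kcal/mol; this step is one of the 138 steps counted.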